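Start with the groups in `C[C:2]1=[C:5](C)[C@H:6](CC#N)[C:3]1=O>>C[C:2](/[C:5](C)=[CH:6]\CC#N)=[C:3]=O`: C3 carries the ketone oxygen, C2 and C5 each carry a methyl group, and C6 carries one hydrogen and a cyanomethyl group. The step drawn here, read from left to right, is an electrocyclic ring opening of a cyclobutenone to a vinylketene. The reactant is a four-membered ring ketone whose ring also holds a carbon-carbon double bond. The product is an open chain with a ketene at one end. C3-C6 breaks, and the ring opens there. C3-C2 rises to a double bond, which leaves C3 with two double bonds, one to oxygen and one to C2. C2-C5 drops to a single bond and now links the ketene unit to the alkene. C5-C6 rises to a double bond. C6 is a stereocentre in the reactant as drawn; in the product it is an alkene carbon and no stereocentre. Across C5-C6, the product is drawn with C2 and the methylene carbon of the cyanomethyl group on the same side. Every barrier here is an electronic energy at B3LYP-D3(BJ)/def2-SVP; as its zero a barrier has the reactant at its lowest located minimum; the structures are the gas-phase ones throughout, and a solvent model is laid on them in single-point calculations. This step's barrier stands at 30.7 kcal/mol in the gas phase and at 31.9 kcal/mol in a conductor-like polarizable continuum model of toluene: the change of medium shifts the barrier by +1.2 kcal/mol. Taking the 919 counted steps of the class together, the median shift of the barrier is +0.8 kcal/mol; eight of ten lie between +0.3 kcal/mol and +1.1 kcal/mol; this step belongs to those counted and lies above that span. When a further step of the class is taken up, the class's rule gives that step's barrier in the conductor-like model of toluene as the one in the gas phase plus 0.8 kcal/mol; the margin that goes with the estimate is 0.5 kcal/mol, the span's greatest distance from the median; the margin tells how well the one medium's barrier can stand in for the other's, nothing on the continuum model's accuracy; the margin of this class is larger than half of its median shift (0.5 kcal/mol against 0.8 kcal/mol): in eight of ten counted steps the barrier shifts the same way, by +0.3 kcal/mol at one end and +1.1 kcal/mol at the other. For the step at hand, 30.7 kcal/mol plus 0.8 kcal/mol gives 31.5 kcal/mol; the barrier computed in the conductor-like model of toluene is 31.9 kcal/mol; the gap, 0.4 kcal/mol, lies inside the margin; had nothing been added, 1.2 kcal/mol would lie between the two; a step past the span's end nearer the median may still be inside the margin, which goes by the longer side.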